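Let us start at the reactant end, with both partners still intact on the board. One is `C=C[C:6]#[N+:5][O-:2]`: a vinyl group on C6, then C6 triply bonded to N5, and N5 carrying O2, with the formal positive charge on nitrogen and the negative one on oxygen. The other is `COC(=O)[C:9](F)=[CH2:1]`: a double bond between C9 and the methylene carbon C1, where C9 bears both the fluorine and the methyl ester group. The product we draw beside them is `C=C[C:6]1=[N:5][O:2][CH2:1][C@:9]1(F)C(=O)OC`, a ring of five atoms.

What has to happen is plain from the drawings. The bond C6-C9 forms, and the bond O2-C1 forms. Inside the first partner C6-N5 drops to a double bond, and inside the second C9-C1 drops to a single bond. C9 ends as a carbon with four different neighbours, holding fluorine, ester, C1 and C6. At the saddle point the reacting atoms form a ring of five atoms, and the ester carbonyl group is s-cis to the reacting C9-C1 double bond.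

Now we write our questions in the corner of the board. How high is the climb? Where along the path does the transition state lie? And how long are the two closing contacts at a given place on the way?

We need conventions to talk about any of this. For the bookkeeping of the bonds, the charges are IAO charges and the bond orders are of Wiberg's kind, in the IAO basis. For the heights, energies are given in electronic energy at B3LYP-D3(BJ)/def2-SVP in the gas phase, unless something else is named, and a barrier is counted from the complex of the two partners.

We walk up from the reactant side and stop on the slope, looking at the two gaps between the partners, carbon to carbon and oxygen to carbon. In the calculation, at 27% of the stretch of the path in which the bonds change the electronic energy at B3LYP-D3(BJ)/def2-SVP in the gas phase is 15.1 kcal/mol above the complex of the two partners, with C6-C9 at 2.34 Å (bond order 0.17), O2-C1 at 2.24 Å (0.19).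

Next we look for the top. As for its place, the transition state comes at 38% of the stretch of the path in which the bonds change. Judged by how far the bond changes have come, the transition state is early. The computed path has there a barrier in electronic energy above the complex of the two partners at B3LYP-D3(BJ)/def2-SVP in the gas phase that comes to 16.4 kcal/mol. On the same geometry the second method yields a barrier in electronic energy above the complex of the two partners at ωB97M-V/def2-TZVP//B3LYP-D3(BJ)/def2-SVP in the gas phase that comes to 18.6 kcal/mol.

Is there any resting place on the way across, or does the ring close in one go? On that, the path has a single stage.

What about the pace of the two new bonds? For the carbon-carbon contact, C6-C9 is half changed at 52% of the stretch of the path in which the bonds change. For the oxygen-carbon contact, O2-C1 is half changed at 52% of that stretch.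

What remains is the product end. There we look at the same two contacts again, now as ring bonds of the heterocycle, and at the energy beside them. Close to the end of the stretch, at 99% of the stretch of the path in which the bonds change the electronic energy at B3LYP-D3(BJ)/def2-SVP in the gas phase is 25.3 kcal/mol below the complex of the two partners, with C6-C9 at 1.62 Å (bond order 0.90), O2-C1 at 1.57 Å (0.87).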